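`C/[CH:4]=[CH:6]/[CH2:2][O:9]/[CH:7]=[CH:1]\c1ccc(F)cc1`

Start with the ring of six atoms C1, C7, O9, C2, C6 and C4, and read it in the reaction as drawn: `C/[CH:4]=[CH:6]/[CH2:2][O:9]/[CH:7]=[CH:1]\c1ccc(F)cc1>>C[C@@H:4]([CH:6]=[CH2:2])[C@@H:1](c1ccc(F)cc1)[CH:7]=[O:9]`. In the reactant this ring is still an open chain. C4 carries the methyl group and is double-bonded to C6, C6 is joined to C2, C2 to O9 and O9 to C7, and C7 is double-bonded to C1, which bears the fluorinated benzene ring. What must change? C1-C4 forms and O9-C2 breaks. C7-O9 rises to a double bond, and so does C2-C6, while C1-C7 and C6-C4 each drop to a single bond. At the saddle point the reacting atoms form that ring, and the calculation finds it a boat. As drawn, from left to right, this step is a Claisen-type [3,3]-sigmatropic rearrangement of an allyl vinyl or allyl aryl ether, sulfide or amine.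

How high is the barrier? And when you quote it, which number do you mean? How does it move with the kind of energy, with the level, with the medium? You need a convention to begin with: energies are given in electronic energy at ωB97M-V/def2-TZVP//B3LYP-D3(BJ)/def2-SVP in the gas phase and a barrier is counted from the reactant at its lowest located minimum, unless something else is named. On that basis the step has a barrier that comes to 34.2 kcal/mol in electronic energy above the reactant at its lowest located minimum at ωB97M-V/def2-TZVP//B3LYP-D3(BJ)/def2-SVP in the gas phase.

Now go through the kinds of energy. Zero-point energy comes in, and you get a barrier that comes to 32.6 kcal/mol in electronic energy with zero-point energy above the reactant at its lowest located minimum at ωB97M-V/def2-TZVP//B3LYP-D3(BJ)/def2-SVP in the gas phase. Going from electronic energy to electronic energy with zero-point energy at B3LYP-D3(BJ)/def2-SVP in the gas phase lowers the barrier, counted from the reactant at its lowest located minimum, by 1.6 kcal/mol. Enthalpy is next, with a barrier that comes to 32.2 kcal/mol in enthalpy above the reactant at its lowest located minimum at ωB97M-V/def2-TZVP//B3LYP-D3(BJ)/def2-SVP in the gas phase. Going from electronic energy to enthalpy at B3LYP-D3(BJ)/def2-SVP in the gas phase lowers the barrier, counted from the reactant at its lowest located minimum, by 2.0 kcal/mol. Then comes free energy, with a barrier that comes to 34.3 kcal/mol in free energy (harmonic, 1 atm) above the reactant at its lowest located minimum at ωB97M-V/def2-TZVP//B3LYP-D3(BJ)/def2-SVP in the gas phase. Going from electronic energy to free energy (harmonic, 1 atm) at B3LYP-D3(BJ)/def2-SVP in the gas phase moves the barrier, counted from the reactant at its lowest located minimum, by 0.1 kcal/mol: the two values count as about the same. Treat the low modes differently, and you have a barrier that comes to 33.5 kcal/mol in free energy (low modes after Grimme, 1 atm) above the reactant at its lowest located minimum at ωB97M-V/def2-TZVP//B3LYP-D3(BJ)/def2-SVP in the gas phase. Going from electronic energy to free energy (low modes after Grimme, 1 atm) at B3LYP-D3(BJ)/def2-SVP in the gas phase moves the barrier, counted from the reactant at its lowest located minimum, by 0.7 kcal/mol: the two values count as about the same.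

What is left? The standard state of a free energy for a dissolved species is the fixed reference concentration at which that free energy is quoted. On that footing the step shows a barrier that comes to 34.3 kcal/mol in free energy (harmonic, 1 M) above the reactant at its lowest located minimum at ωB97M-V/def2-TZVP//B3LYP-D3(BJ)/def2-SVP in the gas phase. With the low modes treated differently, you read a barrier that comes to 33.5 kcal/mol in free energy (low modes after Grimme, 1 M) above the reactant at its lowest located minimum at ωB97M-V/def2-TZVP//B3LYP-D3(BJ)/def2-SVP in the gas phase.

Now turn to the level of theory. Level after level on the same structures (the saddle point and the minima on both sides, from B3LYP-D3(BJ)/def2-SVP), the barrier in electronic energy above the reactant at its lowest located minimum in the gas phase reads 26.7 kcal/mol at B3LYP-D3(BJ)/def2-SVP, 35.5 kcal/mol at M06-2X/6-31G(d), 31.9 kcal/mol at ωB97X-D/6-311+G(d,p) and 34.2 kcal/mol at ωB97M-V/def2-TZVP. How far apart do these stand? With B3LYP-D3(BJ)/def2-SVP as the reference, M06-2X/6-31G(d)//B3LYP-D3(BJ)/def2-SVP gives a barrier, counted from the reactant at its lowest located minimum, that is 8.8 kcal/mol higher, in electronic energy in the gas phase. Likewise, with B3LYP-D3(BJ)/def2-SVP as the reference, ωB97X-D/6-311+G(d,p)//B3LYP-D3(BJ)/def2-SVP gives a barrier, counted from the reactant at its lowest located minimum, that is 5.2 kcal/mol higher, in electronic energy in the gas phase.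

And a surrounding medium? At B3LYP-D3(BJ)/def2-SVP, in electronic energy, a conductor-like polarizable continuum model of toluene in place of the gas phase moves the barrier, counted from the reactant at its lowest located minimum, by 0.5 kcal/mol: the two values count as about the same. Next, at B3LYP-D3(BJ)/def2-SVP, in electronic energy, the SMD (solvation model based on density) continuum model of toluene in place of the gas phase moves the barrier, counted from the reactant at its lowest located minimum, by 0.3 kcal/mol: the two values count as about the same. Lastly, at B3LYP-D3(BJ)/def2-SVP, in electronic energy, the SMD (solvation model based on density) continuum model of acetonitrile in place of the gas phase moves the barrier, counted from the reactant at its lowest located minimum, by 0.0 kcal/mol: the two values count as about the same.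

Where does the step lead? It shows a reaction energy that comes to -13.2 kcal/mol in electronic energy between the minima at the two ends of the path at B3LYP-D3(BJ)/def2-SVP in the gas phase. It also has a reaction energy that comes to -15.9 kcal/mol in electronic energy between the minima at the two ends of the path at ωB97M-V/def2-TZVP//B3LYP-D3(BJ)/def2-SVP in the gas phase.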